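Bonds to track in `C[C:6]1=[C:3](C2CC2)[O:9][C:4](=[O:10])[C:2]1=[O:8]>>C[C:6]([C:3](C1CC1)=[O:9])=[C:2]=[O:8].[C-:4]#[O+:10]`: O9-C4 and C4-C2 have to break, and no two atoms that start apart end up bonded. Nothing new is made between separate atoms here; the rest of the change is in bond orders along the existing skeleton.

Reading round the five-membered ring of the reactant: C6 carries the methyl group and is double-bonded to C3, C3 carries the cyclopropyl group and is tied to O9, O9 is tied to C4, C4 holds O10 as a carbonyl oxygen, and C4 is tied to C2, which holds O8 and closes the ring back to C6. Once both ring bonds to C4 are gone, C4 and O10 leave as `[C-]#[O+]`, drawn with a triple bond. C3-O9 rises to a double bond, C2-C6 rises to a double bond, and C6-C3 drops to a single bond. C2-O8 is drawn as a double bond on both sides of the arrow. The methyl and cyclopropyl groups keep their places in `CC(=C=O)C(=O)C1CC1`.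

As drawn, from left to right, this step is a loss of carbon monoxide from a furan-2,3-dione to an alpha-oxoketene.

The saddle point and the minima on both sides were optimised at B3LYP-D3(BJ)/def2-SVP, and the other two levels are single points on those structures. Open questions, to keep in view: how high is the saddle point above the reactant at the geometry's own level? What reaction energy goes with it? What does each other level give for these two numbers, and how far does the barrier shift?

Barriers are counted from the reactant at its lowest located minimum; unless something else is named they are given in electronic energy, in the gas phase, at B3LYP-D3(BJ)/def2-SVP.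

For the geometry's own level, the calculation has a barrier of 31.6 kcal/mol in electronic energy above the reactant at its lowest located minimum at B3LYP-D3(BJ)/def2-SVP in the gas phase. Comparing the two sides of the arrow, it has a 22.5 kcal/mol reaction energy in electronic energy between the separate, relaxed molecules of the two sides at B3LYP-D3(BJ)/def2-SVP in the gas phase.

The next single point gives the step a barrier of 38.6 kcal/mol in electronic energy above the reactant at its lowest located minimum at PBE0-D3(BJ)/def2-SVP//B3LYP-D3(BJ)/def2-SVP in the gas phase. The two sides of the arrow are separated by a 30.7 kcal/mol reaction energy in electronic energy between the separate, relaxed molecules of the two sides at PBE0-D3(BJ)/def2-SVP//B3LYP-D3(BJ)/def2-SVP in the gas phase. Going from B3LYP-D3(BJ)/def2-SVP to PBE0-D3(BJ)/def2-SVP//B3LYP-D3(BJ)/def2-SVP, in electronic energy in the gas phase, raises the barrier, counted from the reactant at its lowest located minimum, by 7.0 kcal/mol.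

The saddle point comes out, in the remaining single point, with a barrier of 32.9 kcal/mol in electronic energy above the reactant at its lowest located minimum at M06-2X/6-31G(d)//B3LYP-D3(BJ)/def2-SVP in the gas phase. For the two sides, the single points yield a 20.5 kcal/mol reaction energy in electronic energy between the separate, relaxed molecules of the two sides at M06-2X/6-31G(d)//B3LYP-D3(BJ)/def2-SVP in the gas phase. Going from B3LYP-D3(BJ)/def2-SVP to M06-2X/6-31G(d)//B3LYP-D3(BJ)/def2-SVP, in electronic energy in the gas phase, raises the barrier, counted from the reactant at its lowest located minimum, by 1.4 kcal/mol.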